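`CO[C@@:1]1(C[Si](C)(C)C)[CH:3]=[CH:6][C:5]1=O`

One bond has to be broken in this reaction, C5-C1, and it lies in the ring of the reactant on the left: `CO[C@@:1]1(C[Si](C)(C)C)[CH:3]=[CH:6][C:5]1=O>>CO/[C:1](C[Si](C)(C)C)=[CH:3]\[CH:6]=[C:5]=O`. The step drawn here, read from left to right, is an electrocyclic ring opening of a cyclobutenone to a vinylketene.

What is the reactant? It is a four-membered carbocycle whose ring runs C1, C3, C6, C5 and back to C1. C5 is the carbonyl carbon. C3 and C6 each carry one hydrogen and share the ring's double bond. C1 is a saturated carbon with no hydrogen, and it is the one stereocentre drawn.

What sits at the reacting atoms? Beyond its two ring neighbours, C1 bears a methoxy group, attached through oxygen, and a trimethylsilylmethyl group, attached through its methylene carbon. The silicon therefore stands one carbon away from C1. Beyond its two ring neighbours, C5 bears only the carbonyl oxygen.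

Which connection is lost? C5-C1 breaks, and the ring opens. No pair of atoms that were apart in the reactant becomes bonded, and the four carbons remain linked as a chain from C1 through C3 and C6 to C5.

How do the remaining ring bonds change? C6-C3 drops to a single bond. C3-C1 rises to a double bond. C5-C6 rises to a double bond.

What is new in the product, `CO/[C:1](=[CH:3]\[CH:6]=[C:5]=O)C[Si](C)(C)C`? C5 now bears two double bonds, one to C6 and one to oxygen, and C1 is an alkene carbon with its two substituents. As drawn, the methoxy group and C6 stand on the same side of the new C3-C1 double bond.

Gas phase, electronic energies, barriers from the reactant at its lowest located minimum; the geometries come from B3LYP-D3(BJ)/def2-SVP. 29.7 kcal/mol at B3LYP-D3(BJ)/def2-SVP, 34.7 kcal/mol at ωB97M-V/def2-TZVP: this step's barrier moves by +5.0 kcal/mol between the two. Eight of ten of the 578 steps of its class computed alike show a move between +2.4 kcal/mol and +4.4 kcal/mol, with a median of +3.4 kcal/mol: this step lies over the upper end of that span. A next step of this class computed alike: its barrier at B3LYP-D3(BJ)/def2-SVP plus the class's median, give or take 1.0 kcal/mol, is what to expect at ωB97M-V/def2-TZVP: it held in eight of ten or more of these steps. Held against this step: the sum, 33.1 kcal/mol, lies 1.6 kcal/mol from the barrier at ωB97M-V/def2-TZVP, 34.7 kcal/mol: outside the allowance.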